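In the reactant of `CC[n:2]1[n:7][c:3](COC)[o:5][c:6]1=O>>CC[N-:2][N+:7]#[C:3]COC.O=[C:6]=[O:5]`, an ethyl group sits on the ring nitrogen N2 and a methoxymethyl group sits on the ring carbon C3. As drawn, from left to right, this step is a loss of carbon dioxide from a 1,3,4-oxadiazol-2(3H)-one to a nitrile imine. The reactant is a five-membered ring of two nitrogens, two carbons and one oxygen. Around that ring, N2 is bonded to N7, N7 to C3, C3 to O5, O5 to C6, and C6 back to N2. C3 is drawn with a double bond to N7, and C6 carries a doubly bonded oxygen outside the ring. The product side holds two separate molecules. One is carbon dioxide, with C6 in the middle between O5 and the oxygen that was doubly bonded to it in the ring. The other is an open chain: N2, with a formal negative charge, is bonded to N7, with a formal positive charge, and N7 is joined to C3 by a triple bond. Two ring bonds break: C3-O5 and N2-C6. The product side shows no bond between atoms that were unbonded in the reactant. C6-O5 rises to a double bond. C3-N7 is drawn as a triple bond in the chain.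

One set of geometries, optimised at B3LYP-D3(BJ)/def2-SVP, serves both levels; by reaction energy is meant the difference between the separate, relaxed molecules of the two sides; the energies are electronic, in the gas phase. This step's reaction energy reads 42.9 kcal/mol at B3LYP/def2-SVP and 46.2 kcal/mol at B3LYP-D3(BJ)/def2-SVP: the reaction energy shifts by +3.3 kcal/mol. In this class, with 111 steps counted, the median shift is +4.6 kcal/mol, with eight of ten between +3.9 kcal/mol and +5.1 kcal/mol; among those counted, this step lies under that span. For a further step in this class, the estimate of the reaction energy at B3LYP-D3(BJ)/def2-SVP is the value at B3LYP/def2-SVP plus 4.6 kcal/mol, usually to within 0.7 kcal/mol (how far that span reaches from its median); that margin is on the change of level alone. Worked on this step, 42.9 kcal/mol plus 4.6 kcal/mol makes 47.5 kcal/mol; the value computed at B3LYP-D3(BJ)/def2-SVP is 46.2 kcal/mol, 1.3 kcal/mol away, outside the margin; if the 4.6 kcal/mol is left out, the gap comes to 3.3 kcal/mol.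

How often such an estimate holds was counted on some computed cases of the class; for further cases it may hold less often.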